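Start from the drawing: `C[C:6]1=[CH:8][C@@H:9](Cc2ccccc2)[O:3]1>>C[C:6](/[CH:8]=[CH:9]/Cc1ccccc1)=[O:3]`. The reactant is a four-membered ring of three carbons and one oxygen. C6 carries the methyl group and is bonded to O3 on one side and, through the ring double bond, to C8 on the other. C8 carries one hydrogen and nothing else. C9 carries a hydrogen and the benzyl group, and it is the one stereocentre in the drawing. The phenyl ring is attached to C9 through the methylene of that benzyl group. O3 bridges C6 and C9, so the oxygen is bonded to one doubly bonded carbon and one saturated carbon.

Now the product side. It has the same atoms, so this is an isomerisation, and the four-membered ring is gone. The chain runs from the methyl group through C6, a ketone carbon doubly bonded to O3, to C8 and C9, which are joined by a double bond drawn trans, and on to the methylene of the benzyl group. The drawing of the product has no stereocentre.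

What has to change, bond by bond? O3-C9 breaks, and it is the one bond lost outright. No new pair of atoms gets joined: O3 and C6 are already neighbours, and so are C8 and C9. O3-C6 rises to a double bond. C8-C9 rises to a double bond. C6-C8 drops to a single bond. The methyl and benzyl groups keep their bonds to the ring carbons, so all the bond changes stay on the ring atoms. How high is the saddle point between the ring and the open chain?

Energies are electronic, at B3LYP-D3(BJ)/def2-SVP; the barrier is counted from the minimum at the reactant end of the path; each number in a solvent rests on single points at the gas-phase geometries and is set against the gas phase; 0.5 kcal/mol or less counts as about the same. The calculation finds a barrier of 25.0 kcal/mol in the gas phase for this ring opening. The conductor-like model lowers the barrier by 1.9 kcal/mol in acetonitrile and lowers it by 1.1 kcal/mol in toluene. SMD lowers the barrier by 1.6 kcal/mol in acetonitrile and lowers it by 0.8 kcal/mol in toluene. The conductor-like model and SMD lie within 0.5 kcal/mol of each other in the barrier, for each solvent. By charge is meant the IAO charge. The labelled atoms are the ring atoms of the reactant as drawn, O3, C6, C8 and C9, and at them O3-C9 breaks, O3-C6 rises to a double bond, C8-C9 rises to a double bond and C6-C8 drops to a single bond. Signs aside, the labelled atoms bear 0.15 e more charge at the transition state than at the reactant end of the path. In every 100 steps computed alike whose labelled atoms bear over 0.10 e more charge, signs aside, at the transition state, acetonitrile in the conductor-like model lowers the barrier in 64, raises it in 16 and leaves it about the same in 20: this step belongs to the 64 with the lower barrier; in SMD acetonitrile lowers this step's barrier.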